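`C[N-:5][N+:6]#[C:3]C(F)(F)F.C[C:4]#[C:9]Br`

Look at the two structures with nothing but your eyes. The forecaster thought at once of a cycloaddition in which two molecules close a five-membered ring. The forecaster reasoned that no bond of either skeleton has to be given up. It reasoned that the release of energy should therefore be great and that the transition state should lie on the reactant side of the path.

Which of the two new bonds did it think would be tighter at the saddle point? The forecaster argued that the trifluoromethyl group would draw electron density away from C3. It thought that the methyl group on C4 would make that carbon the richer end of the triple bond (probably a mistake, as a methyl group usually enriches the far carbon, here C9). The carbon-carbon contact was therefore expected to be the closer of the two. The forecaster pictured the bromine on C9 as an obstacle to the incoming nitrogen, so it expected the nitrogen-carbon contact to stay longer.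

And the height of the barrier? The forecaster judged the dipole to be reactive and thought that the substituents would bring the frontier orbitals closer. It also assumed that the unactivated triple bond and the cost of ordering two molecules into a ring should keep the barrier from being small.

Now to the names that you will need: partner A is `C[N-:5][N+:6]#[C:3]C(F)(F)F`, which bears C3, N5 and N6, and partner B is `C[C:4]#[C:9]Br`, which bears C4 and C9. As drawn, C3-C4 forms and N5-C9 forms, and these two links close the pyrazole ring of `Cc1c(C(F)(F)F)nn(C)c1Br`. At the transition state the reacting atoms make a ring of five.

Where do the two contacts stand at the saddle point? The optimised structure has a C3-C4 distance of 2.38 Å at the transition state. The forecast of 2.20 Å for C3-C4 is 0.18 Å shorter than the calculated value. For the other contact you find an N5-C9 distance of 2.45 Å. On the nitrogen side, the forecast of 2.50 Å for N5-C9 is 0.05 Å longer than the calculated value and counts as a hit.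

How much bonding lies in those distances? A word on definitions before the answer: the charges are IAO charges and the bond orders are of Wiberg's kind, in the IAO basis, at B3LYP-D3(BJ)/def2-SVP. In the calculation, the bond order of C3-C4 at the transition state, 0.20, and that of N5-C9, 0.17, are about the same. The triple bond of partner B appears as C4-C9 with a bond order of 2.56 at the transition state. Counted as progress, on average the two forming bonds stand at 15% of their change in bond order. That brings you to the place of the saddle point on the path: the blind forecast that the transition state would be early holds: the transition state is early.

How high is the climb? You need the convention for that: energies are given in free energy (harmonic, 1 atm) at ωB97M-V/def2-TZVP//B3LYP-D3(BJ)/def2-SVP in the gas phase, unless something else is named, and a barrier is counted from the complex of the two partners. The end of the path lies at a reaction energy of -107.0 kcal/mol in free energy (harmonic, 1 atm) between the minima at the two ends of the path at ωB97M-V/def2-TZVP//B3LYP-D3(BJ)/def2-SVP in the gas phase. The computed climb to the saddle point is an 18.4 kcal/mol barrier in free energy (harmonic, 1 atm) above the complex of the two partners at ωB97M-V/def2-TZVP//B3LYP-D3(BJ)/def2-SVP in the gas phase. As for that height, the blind forecast of 17.0 kcal/mol for the barrier in free energy (harmonic, 1 atm) above the complex of the two partners at ωB97M-V/def2-TZVP//B3LYP-D3(BJ)/def2-SVP in the gas phase lies 1.4 kcal/mol under the calculated value and counts as a hit.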